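`COC(=O)[c:1]1[n:3][n:6][n:5](-c2cccc(C#N)c2)[n:2]1`

The five-membered ring holds one carbon, C1, and four nitrogens. C1 carries the ester group and has N2 and N3 as ring neighbours. N5 carries an aryl ring with a cyano group in the meta position, and it has N2 and N6 as ring neighbours. N3 and N6 are bonded to each other and bear no substituent. The step as drawn is `COC(=O)[c:1]1[n:3][n:6][n:5](-c2cccc(C#N)c2)[n:2]1>>COC(=O)[C:1]#[N+:2][N-:5]c1cccc(C#N)c1.[N:3]#[N:6]`. As drawn, from left to right, this step is a loss of dinitrogen from a 2,5-disubstituted tetrazole to a nitrile imine. Two ring bonds break, C1-N3 and N5-N6. N3 and N6 leave as dinitrogen. C1, N2 and N5 stay together as the chain of the product, and the drawing shows a triple bond between C1 and N2.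

How high should the path climb? The forecaster reasoned that opening the ring would cost a good deal. The ester and the aryl group should lower the barrier somewhat. The forecaster expected the products to lie above the tetrazole. It reasoned that the ring given up would outweigh the strong triple bond of dinitrogen.

The question now needs a convention. Throughout, unless something else is named, an energy here is an electronic energy at ωB97M-V/def2-TZVP on geometries from B3LYP-D3(BJ)/def2-SVP in the gas phase, and a barrier is counted from the reactant at its lowest located minimum. For the step at hand, the calculation gives a barrier of 42.7 kcal/mol in electronic energy above the reactant at its lowest located minimum at ωB97M-V/def2-TZVP//B3LYP-D3(BJ)/def2-SVP in the gas phase. The blind forecast of 38.0 kcal/mol for the barrier in electronic energy above the reactant at its lowest located minimum at ωB97M-V/def2-TZVP//B3LYP-D3(BJ)/def2-SVP in the gas phase came out 4.7 kcal/mol too low.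

The bare electronic energy is only the first kind of energy to consider. Zero-point energy is the vibrational energy that a molecule retains even in its lowest vibrational state. With this term included, the climb comes to a barrier of 38.9 kcal/mol in electronic energy with zero-point energy above the reactant at its lowest located minimum at ωB97M-V/def2-TZVP//B3LYP-D3(BJ)/def2-SVP in the gas phase. Passing on to heat content, the saddle point stands at a barrier of 39.8 kcal/mol in enthalpy above the reactant at its lowest located minimum at ωB97M-V/def2-TZVP//B3LYP-D3(BJ)/def2-SVP in the gas phase. The harmonic treatment then yields a barrier of 37.5 kcal/mol in free energy (harmonic, 1 atm) above the reactant at its lowest located minimum at ωB97M-V/def2-TZVP//B3LYP-D3(BJ)/def2-SVP in the gas phase. A separate treatment of the low modes yields a barrier of 38.0 kcal/mol in free energy (low modes after Grimme, 1 atm) above the reactant at its lowest located minimum at ωB97M-V/def2-TZVP//B3LYP-D3(BJ)/def2-SVP in the gas phase. The standard state is the last choice in this series. For it, the harmonic route gives a barrier of 37.5 kcal/mol in free energy (harmonic, 1 M) above the reactant at its lowest located minimum at ωB97M-V/def2-TZVP//B3LYP-D3(BJ)/def2-SVP in the gas phase. The route with treated low modes gives a barrier of 38.0 kcal/mol in free energy (low modes after Grimme, 1 M) above the reactant at its lowest located minimum at ωB97M-V/def2-TZVP//B3LYP-D3(BJ)/def2-SVP in the gas phase.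

Where does the count begin? The minimum at the reactant end of the path is a starting point of its own. Counted from there, the saddle point stands at a barrier of 42.7 kcal/mol in electronic energy above the minimum at the reactant end of the path at ωB97M-V/def2-TZVP//B3LYP-D3(BJ)/def2-SVP in the gas phase.

That leaves the question of where the step leads. The step has a 16.7 kcal/mol reaction energy in electronic energy between the minima at the two ends of the path at ωB97M-V/def2-TZVP//B3LYP-D3(BJ)/def2-SVP in the gas phase. The geometry level itself yields a 13.9 kcal/mol reaction energy in electronic energy between the minima at the two ends of the path at B3LYP-D3(BJ)/def2-SVP in the gas phase. The products show an 18.3 kcal/mol reaction energy in electronic energy between the separate, relaxed molecules of the two sides at ωB97M-V/def2-TZVP//B3LYP-D3(BJ)/def2-SVP in the gas phase. The blind forecast of 20.0 kcal/mol for the reaction energy in electronic energy between the separate, relaxed molecules of the two sides at ωB97M-V/def2-TZVP//B3LYP-D3(BJ)/def2-SVP in the gas phase came out 1.7 kcal/mol too high, which counts as a hit.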